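`N#Cc1ccc(-c2cccc[c:7]2[N+:8]#[C-:9])cc1`

Reading the drawing, the reacting atoms are C7, N8 and C9. C7 is a ring carbon, and it carries the isocyano group through C7-N8. One ring neighbour of C7 bears the second aryl ring; the other ring neighbour bears a hydrogen. The reaction as drawn: `N#Cc1ccc(-c2cccc[c:7]2[N+:8]#[C-:9])cc1>>N#Cc1ccc(-c2cccc[c:7]2[C:9]#[N:8])cc1`. As drawn, from left to right, this step is a rearrangement of an isocyanide to a nitrile.

Now the reactant in detail. The molecule is a biaryl: two six-membered benzene rings joined by a single carbon-carbon bond. On one ring, the isocyano group stands ortho to that link. On the other ring, a cyano group stands para to that link; its atoms carry no labels and none of its bonds is among those that change. Within the isocyano group, N8 is attached to C7 and joined by a triple bond to C9, the terminal atom. N8 carries the formal positive charge and C9 the formal negative charge.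

One bond forms and one breaks: C7-C9 forms, and C7-N8 breaks. C7 keeps its two ring neighbours on both sides of the arrow; its third partner is N8 on the left and C9 on the right. The carbon-nitrogen triple bond is drawn on both sides of the arrow as well. The biaryl link and the para cyano group also appear unchanged. In the product, C7 bears C9, N8 is the terminal atom, and both formal charges are gone. That gives a new cyano group on C7, ortho to the biaryl link, and the molecule now has one cyano group on each ring.

Barriers from the reactant at its lowest located minimum, in electronic energy, in the gas phase, on geometries optimised at B3LYP-D3(BJ)/def2-SVP. -2.5 kcal/mol: by so much this step's barrier moves from B3LYP-D3(BJ)/def2-SVP, 42.1 kcal/mol, to B3LYP-D3(BJ)/def2-TZVP, 39.6 kcal/mol. Over 192 steps of the class, computed alike, that change has a median of -2.8 kcal/mol; its middle eight tenths run from -3.4 kcal/mol to -2.5 kcal/mol: this step lies at the upper edge of that span. A next step of this class computed alike: its barrier at B3LYP-D3(BJ)/def2-SVP plus the class's median, give or take 0.6 kcal/mol, is what to expect at B3LYP-D3(BJ)/def2-TZVP: it held in eight of ten or more of these steps. On this step itself 42.1 kcal/mol with the median added gives 39.3 kcal/mol, 0.3 kcal/mol from the 39.6 kcal/mol at B3LYP-D3(BJ)/def2-TZVP: within that allowance.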